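`CO/[C:3](=[N:7]\C)[N-:8][N+:1]#[C:6]c1ccc(C(F)(F)F)cc1`

Is C6-N7 the one new bond that has to be made in `CO/[C:3](=[N:7]\C)[N-:8][N+:1]#[C:6]c1ccc(C(F)(F)F)cc1>>CO[c:3]1[n:7](C)[c:6](-c2ccc(C(F)(F)F)cc2)[n:1][n:8]1`, and which bonds have to be broken?

The step drawn here, read from left to right, is a ring closure of an N-imidoyl nitrile imine to a 4H-1,2,4-triazole.

Take the bonds one at a time, and yes, C6-N7 is the new bond: it forms between the two ends of an open chain. That chain runs from N7 through C3, N8 and N1 to C6. As drawn, no bond is lost altogether, and no atom leaves the molecule. What happens to the other bonds is a change of multiplicity, which is easiest to follow if you write the product with alternating single and double bonds. In that drawing, C3-N7 drops to a single bond. N8-C3 rises to a double bond. C6-N1 is a triple bond in the reactant and a double bond in the product.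

Now the two molecules. The reactant is neutral overall but carries two formal charges, plus on N1 and minus on N8. C6 has two neighbours there: N1 and a carbon of a benzene ring, which bears a trifluoromethyl group para to C6. N7 also has two neighbours, C3 and a methyl group. C3 carries a methoxy group as well as its two nitrogens. The product is a five-membered ring made of C3, N7, C6, N1 and N8, and it has no formal charges. The benzene ring sits on C6, the methyl group on N7 and the methoxy group on C3. C6 and N7 each have three neighbours in this ring compound.

The comparison is of electronic energies in the gas phase; one set of geometries, optimised at B3LYP-D3(BJ)/def2-SVP, serves both levels; each reaction energy is taken between the reactant and the product, each at its lowest located minimum. This step's reaction energy is -51.4 kcal/mol at B3LYP-D3(BJ)/def2-SVP and -49.5 kcal/mol at B3LYP-D3(BJ)/def2-TZVP, a shift of +1.9 kcal/mol. For this class (65 counted steps), the median shift is +1.7 kcal/mol and eight of ten fall between +1.0 kcal/mol and +2.2 kcal/mol; this step, one of those counted, lies inside that span. For a further step of this class, add 1.7 kcal/mol to its reaction energy at B3LYP-D3(BJ)/def2-SVP to estimate the one at B3LYP-D3(BJ)/def2-TZVP, allowing 0.7 kcal/mol (how far that span reaches from its median); it is the shift's spread that the margin measures: how near either level comes to the true value is another matter. Worked on this step, -51.4 kcal/mol plus 1.7 kcal/mol makes -49.7 kcal/mol; at B3LYP-D3(BJ)/def2-TZVP the calculation gives -49.5 kcal/mol; the difference, 0.2 kcal/mol, is inside the margin; the rule aside, 1.9 kcal/mol separates the value at B3LYP-D3(BJ)/def2-SVP from the value at B3LYP-D3(BJ)/def2-TZVP. On the same geometries the more reliable ωB97M-V/def2-TZVP gives this step a reaction energy of -59.3 kcal/mol.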